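Here is the step on the board today, and I want you to look at it as the forecaster did: `C[C:7]#[N+:1][CH2-:5].CCO[C:8](C)=[CH2:3]>>CCO[C@@:8]1(C)[CH2:5][N:1]=[C:7](C)[CH2:3]1`. The forecaster's first thought was that C5 should be the carbanionic end of a linear dipole and that C7 should be its electrophilic end. The step drawn here, read from left to right, is a 1,3-dipolar cycloaddition of a nitrile ylide to an alkene. Partner A is `[CH2-:5][N+:1]#[C:7]C`, which bears N1, C5 and C7, and partner B is `[CH2:3]=[C:8](C)OCC`, which bears C3 and C8.

Read the drawing with me. C7 carries a methyl group and C5 is a methylene end. C8 carries an ethoxy group and a methyl group, and C3 is a methylene end. The bonds C7-C3 and C5-C8 form, C7-N1 drops from a triple to a double bond, and C3-C8 drops to a single bond. The product has a five-membered ring.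

With only these structures in hand, what would you reason next? Which end of partner B should answer C7? The forecaster reasoned that C3 would be the nucleophilic end of partner B. It concluded that the main orbital interaction should pair C3 with C7. The forecaster expected C7-C3 to be well advanced at the transition state. The forecaster expected C5-C8 to stay clearly more open at a carbon it pictured as already loaded with substituents.

How high should the climb be? The forecaster judged an enol ether to be a mismatched partner for a nitrile ylide. It reasoned that the reactivity of the dipole and good overlap at C7-C3 should hold the barrier in check. The forecaster concluded that the transition state should be early because it pictured C5-C8 as still open at that point.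

Now you open the calculation. Where do the new bonds stand at the saddle point? The optimised structure has C7-C3 at 2.40 Å at the transition state, and the forecast of 2.15 Å for C7-C3 came out 0.25 Å too short. Turn to the other new bond, where you read C5-C8 at 2.43 Å. The forecast of 2.60 Å for C5-C8 came out 0.17 Å too long. And the finished ring? It carries C7-C3 at 1.52 Å at the product end of the path and C5-C8 at 1.56 Å.

How far have these bonds come in electronic terms? A word on terms comes first: by bond order is meant the Wiberg bond order in the IAO basis, by charge the IAO charge, at B3LYP-D3(BJ)/def2-SVP. The saddle point carries C7-C3 with a bond order of 0.26 at the transition state and C5-C8 with a bond order of 0.25. Beside them you find C3-C8 with a bond order of 1.57 and C5-N1 with a bond order of 1.39. On average the two forming bonds stand at 26% of their change in bond order. The blind forecast that the transition state would be early holds: the transition state is early. Is there a stop on the way? The path has a single stage.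

Does charge pass between the partners by this point? Partner A has given up 0.08 e of charge at the transition state, and partner B has taken up 0.08 e of charge at the transition state. Which pair of frontier orbitals lies closer? The gap from the HOMO of partner B to the LUMO of partner A at B3LYP-D3(BJ)/def2-SVP, 5.9 eV, is smaller than the gap from the HOMO of partner A to the LUMO of partner B at B3LYP-D3(BJ)/def2-SVP, 6.3 eV.

Now we come to the energies, so you need to know how they are counted. The level is B3LYP-D3(BJ)/def2-TZVP//B3LYP-D3(BJ)/def2-SVP in the gas phase, the energies are given in electronic energy and a barrier is counted from the complex of the two partners, unless something else is named. What does it cost to bring the partners into their shapes at the saddle point? The 14.7 kcal/mol of electronic energy to distort partner A, the 8.5 kcal/mol of electronic energy to distort partner B and the electronic interaction energy of -11.8 kcal/mol between them add up to the barrier of 11.4 kcal/mol in electronic energy above the separated molecules at B3LYP-D3(BJ)/def2-SVP in the gas phase. Compare the two partners on that cost: the electronic distortion energy of partner B at B3LYP-D3(BJ)/def2-SVP in the gas phase, 8.5 kcal/mol, is smaller than that of partner A, 14.7 kcal/mol. What does the whole step deliver? Its two ends are separated by a reaction energy of -55.1 kcal/mol between the minima at the two ends of the path, in electronic energy at B3LYP-D3(BJ)/def2-TZVP//B3LYP-D3(BJ)/def2-SVP in the gas phase. And how high is the climb from the complex? The calculation gives a barrier of 17.3 kcal/mol above the complex of the two partners, in electronic energy at B3LYP-D3(BJ)/def2-TZVP//B3LYP-D3(BJ)/def2-SVP in the gas phase. The blind forecast of 13.0 kcal/mol for the barrier in electronic energy above the complex of the two partners at B3LYP-D3(BJ)/def2-TZVP//B3LYP-D3(BJ)/def2-SVP in the gas phase came out 4.3 kcal/mol too low. This step's reaction energy is better taken from ωB97M-V/def2-TZVP, which on the same geometries gives -67.2 kcal/mol.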